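I start at the reactant end of the path. The step as drawn is `C[C:9](C)=[N+:3](C(F)F)[BH3-:8]>>C[CH:9](C)[N:3](C(F)F)[BH2:8]`. The step drawn here, read from left to right, is a hydride shift from boron to carbon in the Lewis adduct of a borane and an imine. The step starts from the Lewis adduct of the borane and the imine, and the B-N bond stays; the saddle point and the path are computed here for that adduct alone, in the gas phase.

I read the left side atom by atom. N3 carries a formal plus charge. B8 carries a formal minus charge. N3 has three partners: C9 by a double bond, B8 by a single bond, and the carbon of the difluoromethyl group by a single bond. C9 holds two methyl groups besides N3, which makes three partners. B8 holds three hydrogens besides N3, which makes four partners. One of those hydrogens is H8, and H8 is the atom I follow.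

Now the right side. The former H8 stands on C9. C9 has four partners now: two methyl groups, the former H8 and N3. B8 has three partners: two hydrogens and N3. The formal charges are gone. The difluoromethyl group and the two methyl groups are drawn alike on both sides.

I list the changes the drawing demands. H8-C9 forms. B8-H8 breaks. C9-N3 drops to a single bond. B8 and C9 are both joined to N3, so H8 travels between two neighbours of the same atom. That much I can read from the structures. Two things stay open: how high the barrier is, and where the transition state lies.

For those I need numbers, so I fix my terms. Here the level is B3LYP-D3(BJ)/def2-SVP in the gas phase, energies are told in electronic energy and a barrier is measured from the minimum at the reactant end of the path, save where something else is named. Charges are IAO charges and bond orders are Wiberg bond orders in the IAO basis.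

I look at H8 and its two partners, C9 and B8. The point at 3% of the stretch of the path in which the bonds change has an electronic energy at B3LYP-D3(BJ)/def2-SVP in the gas phase of 21.9 kcal/mol above the minimum at the reactant end of the path, with 2.17 Å for H8-C9 (bond order 0.04), 1.24 Å for B8-H8 (0.90).

How high is the barrier? The calculation gives a 22.5 kcal/mol barrier at B3LYP-D3(BJ)/def2-SVP in the gas phase, in electronic energy, above the minimum at the reactant end of the path. Beside that stands a 21.7 kcal/mol barrier at ωB97M-V/def2-TZVP//B3LYP-D3(BJ)/def2-SVP in the gas phase, in electronic energy, above the minimum at the reactant end of the path.

Where does the transition state lie? At the transition state the two forming and breaking bonds stand, on average, at 14% of their change in bond order; under 40% counts as early and over 60% as late, so it is early; the per cent of the stretch measures something else, the place on the way.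

I commit to that and go on. Along the path the bonds change in one stage.

I turn to H8-C9 and B8-H8 again. The point at 97% of the stretch of the path in which the bonds change has an electronic energy at B3LYP-D3(BJ)/def2-SVP in the gas phase of 0.1 kcal/mol below the minimum at the reactant end of the path, with 1.12 Å for H8-C9 (bond order 0.87), 1.97 Å for B8-H8 (0.05).

The path goes on beyond the point at 97% of that stretch: the energy there is still 28.8 kcal/mol above the minimum at the product end of the path. The calculation finds a reaction energy of -28.9 kcal/mol at B3LYP-D3(BJ)/def2-SVP in the gas phase, in electronic energy, between the minima at the two ends of the path.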